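`C/[CH:5]=[CH:3]\C[N:8]=[C:7]=N`

Which bonds among C3, C5, C7 and N8 have to be made, and which have to give way? You read them off the reaction as drawn: `C/[CH:5]=[CH:3]\C[N:8]=[C:7]=N>>[H]/N=[C:7]1\[N:8]2C[CH:3]2[CH:5]1C`. The bonds that change in this step: a carbon-carbon bond forms, a carbon-nitrogen bond forms, a carbon-carbon double bond becomes a single bond and a carbon-nitrogen double bond becomes a single bond; the members of its class, steps that start from one molecule, drawn from a public data set and recomputed here, share this pattern. The class takes in which changing bonds share an atom and leaves out all else in a structure; in size the members go up to 9 non-hydrogen atoms. What do you have at the start? One open-chain molecule, a carbodiimide: C7 stands between two nitrogens, with a double bond to each. The terminal nitrogen bears one hydrogen. N8 bears a methylene group, and the methylene carbon is joined to C3. C3 has a double bond to C5, drawn cis, and C5 bears a methyl group. Each of these two alkene carbons also bears one hydrogen. Where do the new bonds go? The C5-C7 bond forms, joining the methyl-bearing alkene carbon to the carbodiimide carbon. The C3-N8 bond forms as well. In the same step, C3-C5 drops to a single bond and N8-C7 drops to a single bond. At the saddle point the reacting atoms form a ring of four atoms. And what is new in the product? You now have a four-membered ring and a three-membered ring, the second closed through the methylene carbon, and they share the C3-N8 bond. N8 bears three single bonds, and C7 bears a double bond to the nitrogen that carries the hydrogen. On geometries from B3LYP-D3(BJ)/def2-SVP throughout: electronic energies in the gas phase, with barriers from the minimum at the reactant end of the path. This step's barrier is 59.3 kcal/mol at M06-2X/def2-TZVP and 56.9 kcal/mol at ωB97M-V/def2-TZVP: it moves by -2.4 kcal/mol. Of its class 91 steps are computed alike: for them that move has a median of -1.3 kcal/mol, and eight of ten lie between -2.8 kcal/mol and +0.5 kcal/mol: this step lies inside that span. Here the allowance outweighs the class's median move, -1.3 kcal/mol; the barrier at ωB97M-V/def2-TZVP of a next step computed alike is estimated by its barrier at M06-2X/def2-TZVP with the class's median added, give or take 1.8 kcal/mol: eight of ten or more of the counted steps lay inside. Taken as it is, this step's barrier at M06-2X/def2-TZVP misses the one at ωB97M-V/def2-TZVP by 2.4 kcal/mol; with the median added the sum reads 58.0 kcal/mol and misses by 1.1 kcal/mol: within the allowance. The 91 steps counted include this step.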